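`C/[CH:8]=[CH:4]/[CH:2]=[CH2:6].O=C1C=CC(=O)[CH:7]=[C:3]1Cl`

The question is what exchanging the methyl group on C8 of the diene for a bromo group does to its cycloaddition with `O=C1C=CC(=O)[C:3](Cl)=[CH:7]1`.

The single change is the group on C8. The methyl member starts from the diene `C=C/C=C/C`, the bromo member from the diene `C=C/C=C/Br`, and the partner ring, with its chlorine on C3, is the same in both. With atom labels the two reactions are `C/[CH:8]=[CH:4]/[CH:2]=[CH2:6].O=C1C=CC(=O)[CH:7]=[C:3]1Cl>>C[C@H:8]1[CH:4]=[CH:2][CH2:6][C@@:3]2(Cl)C(=O)C=CC(=O)[C@@H:7]12` and `Br/[CH:8]=[CH:4]/[CH:2]=[CH2:6].O=C1C=CC(=O)[CH:7]=[C:3]1Cl>>O=C1C=CC(=O)[C@H:7]2[C@@H:8](Br)[CH:4]=[CH:2][CH2:6][C@@:3]12Cl`. The diene chain runs C8, C4, C2, C6, with C6 as the methylene end. Two bonds form: C6-C3 joins the methylene end to the chlorine-bearing ring carbon, and C8-C7 joins the changed carbon to the neighbouring ring carbon. Along the way C2-C4 rises to a double bond, while C6-C2, C4-C8 and C3-C7 each drop to a single bond. The reacting atoms form a ring of six atoms, and in both members the transition state is endo. The varied group stands directly on an atom that gains a bond.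

That leaves four questions. How high is the barrier with each group? Does the bond at the changed carbon, C8-C7, differ between the two transition states? Does the change reach C6-C3, at the other end of the diene? Where does each reaction end?

What follows is electronic energy at ωB97M-V/def2-TZVP on geometries from B3LYP-D3(BJ)/def2-SVP in the gas phase wherever nothing else is named, with each barrier counted from the separated molecules. In the calculation, going from the methyl member to the bromo member raises the barrier in electronic energy above the separated molecules at ωB97M-V/def2-TZVP//B3LYP-D3(BJ)/def2-SVP in the gas phase by 3.1 kcal/mol, from 13.2 kcal/mol to 16.3 kcal/mol.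

Now the two transition states, one bond at a time. Bond orders are Wiberg bond orders in the IAO basis, at B3LYP-D3(BJ)/def2-SVP. For the bond that closes at the changed carbon, and for the progress of both new bonds, the two members are about the same in the C8-C7 distance, the mean share of their change in bond order that the two forming bonds have made and the synchronicity, all at the transition state. At the other end of the diene the bond to ask about is C6-C3: C6-C3 at the transition state of the methyl member, 2.24 Å, is longer than that bond at the transition state of the bromo member, 2.20 Å.

Each member also has its own balance between the two new bonds. Inside the methyl member, C8-C7 at the transition state of the methyl member, 2.19 Å, is shorter than C6-C3, 2.24 Å, and C8-C7 and C6-C3 are about equally far along at the transition state of the methyl member. The bromo member comes next: C6-C3 at the transition state of the bromo member, 2.20 Å, and C8-C7, 2.21 Å, are about the same. At the transition state of the bromo member, C6-C3 and C8-C7 are about equally far along. Along the path as a whole, the transition state is early in both members.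

The products are `C[C@H]1C=CC[C@@]2(Cl)C(=O)C=CC(=O)[C@@H]12` and `O=C1C=CC(=O)[C@]2(Cl)CC=C[C@H](Br)[C@H]12`, in which the new ring of six carbons is fused to the ring of the dione. For the energy of the whole step, the reaction energy in electronic energy between the separate, relaxed molecules of the two sides at ωB97M-V/def2-TZVP//B3LYP-D3(BJ)/def2-SVP in the gas phase for the methyl member, -42.6 kcal/mol, is higher than that for the bromo member, -44.1 kcal/mol. Beside the barriers already given stands a second pair: the barrier in electronic energy above the separated molecules at B3LYP-D3(BJ)/def2-SVP in the gas phase for the bromo member, 9.2 kcal/mol, is higher than that for the methyl member, 6.4 kcal/mol.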